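`Br[C:4]#[N+:5][O-:7].O=C1C=C(Br)C(=O)[CH:6]=[CH:3]1`

Two bonds have to be made in this step: C4-C3 forms and O7-C6 forms, each joining an atom of one molecule to an atom of the other. In the same step, C4-N5 drops from a triple to a double bond and C3-C6 drops to a single bond.

The molecule that supplies C4 is `Br[C:4]#[N+:5][O-:7]`, an open chain of three heavy atoms with a bromine at one end. C4 carries the bromine, and N5 stands between C4 and O7. As drawn, N5 has a formal positive charge and O7 a formal negative charge.

The other molecule, `O=C1C=C(Br)C(=O)[CH:6]=[CH:3]1`, is a bromobenzoquinone: a six-membered ring with two carbonyl groups opposite each other and two carbon-carbon double bonds. C3 and C6 are the two ends of the double bond that has no bromine, and each bears one hydrogen. Each of them is also bonded to a carbonyl carbon. The ring bromine stands on the other double bond, on the carbon next to the carbonyl group that is bonded to C6. At the transition state, the reacting atoms form a ring of five atoms.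

The product is `O=C1C=C(Br)C(=O)[C@H:6]2[O:7][N:5]=[C:4](Br)[C@@H:3]12`, a fused bicycle. The six-membered ring remains, and a five-membered ring running through C3, C4, N5, O7 and C6 shares the C3 and C6 edge with it. The bromine on C4 stays there, on a ring carbon bonded to N5 and C3. C3 and C6 each keep their hydrogen and their carbonyl neighbour, and both are drawn as stereocentres. The ring bromine stays on its double bond, which lies between the two carbonyl groups of the six-membered ring.

A card of this reaction's class is counted over 54 reactions that we have computed ourselves, each with a path that joins its two ends; each is, as drawn, a 1,3-dipolar cycloaddition of a nitrile oxide to an alkene; all of them pair a nitrile oxide with a doubly activated cyclic alkene; the same holds of this reaction, which is not one of them. At ωB97M-V/def2-TZVP//B3LYP-D3(BJ)/def2-SVP in the gas phase, all energies are electronic; a barrier counts from the separated molecules. Eight of ten barriers of the card lie between 5.1 kcal/mol and 12.6 kcal/mol; the median, 7.4 kcal/mol, is the estimate for this reaction. As an estimate for a member left out, the median of the others has a mean absolute error of 2.3 kcal/mol; for 56% of the members it lies within two kcal/mol. Calculated, this reaction's barrier is 7.1 kcal/mol. Against the card's middle eight tenths this barrier lies inside the span. The estimate came out 0.3 kcal/mol too high, a miss smaller than the card's mean error of 2.3 kcal/mol. At the saddle point, for C4-C3 eight of ten of the card's reactions have 2.11 Å to 2.24 Å; their median, the estimate, is 2.16 Å, and the calculation gives 2.21 Å, 0.05 Å from it; for O7-C6 eight of ten of the card's reactions have 2.20 Å to 2.38 Å; their median, the estimate, is 2.29 Å, and the calculation gives 2.31 Å, 0.02 Å from it. Of the two forming bonds, estimate and calculation have the same one as the longer: O7-C6. As judged by how far its bonds have changed, the saddle point is early.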